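Bonds to make and break in `C[CH:3]([NH:5][NH:1]N)[CH3:7]>>C[CH-:3]/[NH+:5]=[N:1]\N.[CH4:7]`: C7-H1 forms, C3-C7 and N1-H1 break. The class of this step gathers steps that start from one molecule, drawn from a public data set and recomputed alike, in each of which, as here, a carbon-hydrogen bond forms, a carbon-carbon bond breaks, a hydrogen-nitrogen bond breaks and a nitrogen-nitrogen single bond becomes a double bond. The class takes in which changing bonds share an atom and leaves out all else in a structure; in size the members go up to 10 non-hydrogen atoms.

The reactant is one neutral molecule: an unbranched chain of three nitrogens with an isopropyl group on one end. C3 is the central carbon of that group, bearing one hydrogen and two methyl groups, and C7 is the carbon of one of these methyl groups. N5 is the end nitrogen that holds C3; it is also bonded to N1 and bears one hydrogen. N1 is the middle nitrogen of the chain, and it bears H1 and the terminal amino group. H1 leaves N1 and ends up on C7, giving methane as the second product. At the saddle point C3, N5, N1, H1 and C7 make up a ring of five atoms. The other product carries formal charges: N5-N1 rises to a double bond, N5 bears a formal positive charge, C3 bears a formal negative charge with one methyl group and one hydrogen on it, and N1 bears the amino group and no hydrogen.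

Gas phase, electronic energies, barriers from the minimum at the reactant end of the path; the geometries come from B3LYP-D3(BJ)/def2-SVP. From M06-2X/def2-TZVP to ωB97M-V/def2-TZVP this step's barrier goes from 76.1 kcal/mol to 76.2 kcal/mol: by +0.1 kcal/mol. Its class, 57 steps computed alike, has a median of 0.0 kcal/mol for that change, with eight of ten from -0.5 kcal/mol to +0.4 kcal/mol: this step lies inside that span. In the median the class hardly moves, by 0.0 kcal/mol: what matters is the allowance; for a next step of this class computed alike, add the class's median to its barrier at M06-2X/def2-TZVP and allow 0.5 kcal/mol either way for the barrier at ωB97M-V/def2-TZVP: it held in eight of ten or more of these steps. Taken as it is, this step's barrier at M06-2X/def2-TZVP misses the one at ωB97M-V/def2-TZVP by 0.1 kcal/mol; with the median added the sum reads 76.1 kcal/mol and misses by 0.1 kcal/mol: within the allowance. This step is itself among the 57 steps counted.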